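In `C=[C:8]=[N:2]C.O=[C:6](O)[OH:9]>>C=[C:8]([N:2](C)[C:6](=O)O)[OH:9]`, C8 carries a methylene end and N2 a methyl group, while C6 carries a carbonyl oxygen, a hydroxyl group and the hydroxyl oxygen O9. A carbon-nitrogen bond forms, a carbon-oxygen bond forms, a carbon-oxygen bond breaks and a carbon-nitrogen double bond becomes a single bond: this step and the other members of its class, steps that start from two molecules, taken from a public data set and computed anew, share this pattern of bonds. The class takes in which changing bonds share an atom and leaves out all else in a structure; in size the members go up to 10 non-hydrogen atoms. The molecule with N2 is a ketenimine, in which C8 is double-bonded both to the methylene carbon and to N2. Its partner is carbonic acid, with C6 as the central carbon and O9 as one of its two hydroxyl oxygens. Two bonds form in this step, N2-C6 and C8-O9, and one breaks, C6-O9. The N2-C8 bond drops to a single bond. At the saddle point the reacting atoms N2, C8, O9 and C6 form a ring of four atoms. In the product, N2 bears a carboxyl group through the new bond to C6, in addition to its methyl group and C8. C8 bears the hydroxyl group of O9 through its own new bond, in addition to N2 and the methylene end.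

Counted from the separated molecules: electronic energies, gas phase, geometries from B3LYP-D3(BJ)/def2-SVP throughout. The barrier of this step: 51.9 kcal/mol at M06-2X/def2-TZVP; 49.4 kcal/mol at ωB97M-V/def2-TZVP; the move, -2.5 kcal/mol. The class's own record, 70 steps computed alike: a median move of -2.6 kcal/mol, eight of ten from -3.7 kcal/mol to -1.7 kcal/mol: this step lies inside that span. The barrier at ωB97M-V/def2-TZVP of a next step computed alike is estimated by its barrier at M06-2X/def2-TZVP with the class's median added, give or take 1.1 kcal/mol: eight of ten or more of the counted steps lay inside. Taken as it is, this step's barrier at M06-2X/def2-TZVP misses the one at ωB97M-V/def2-TZVP by 2.5 kcal/mol; the sum with the median, 49.3 kcal/mol, is 0.1 kcal/mol off, within the allowance. This step belongs to the 70 steps counted.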